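`N#C[CH2:5][NH:2][CH3:4]`

Three bonds carry this step as drawn. C4-H4 breaks at the methyl carbon, C5-H5 breaks at the carbon that bears the cyano group, and H4-H5 forms between the two hydrogens set free. The labelled reaction is `N#C[CH2:5][NH:2][CH3:4]>>[N-]=C=[CH:5][NH:2][CH2+:4].[H][H]`. In the reactant `[CH3:4][NH:2][CH2:5]C#N`, C4 and C5 are both attached to N2, so the two hydrogens leave from carbons that flank the same nitrogen. What remains is `[CH2+:4][NH:2][CH:5]=C=[N-]`, drawn with a positive formal charge on C4 and a negative one on the terminal nitrogen of the former cyano group, beside `[H][H]`.

The saddle point and the minima on both sides of it were optimised at B3LYP-D3(BJ)/def2-SVP in the gas phase. Every other level discussed below is a single point on those structures. Nothing in the present data speaks to how the geometries themselves respond to a second optimisation, and this case is treated accordingly: one saddle point, three levels.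

Two things are open. How high is the barrier to loss of the hydrogen molecule at each of the three levels? And what does each level give for the energy of the charge-separated product and the hydrogen molecule against the reactant?

For the convention, energies are given in electronic energy at B3LYP-D3(BJ)/def2-SVP in the gas phase, unless something else is named, and a barrier is counted from the minimum at the reactant end of the path. On the barriers, with the saddle point and the minima on both sides kept as optimised at B3LYP-D3(BJ)/def2-SVP, the barrier in electronic energy above the minimum at the reactant end of the path in the gas phase comes to 60.4 kcal/mol at B3LYP-D3(BJ)/def2-SVP, 69.6 kcal/mol at M06-2X/def2-TZVP and 69.6 kcal/mol at ωB97M-V/def2-TZVP.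

The reaction energies are a separate matter. At the geometry's own level the calculation yields a reaction energy in electronic energy between the minima at the two ends of the path at B3LYP-D3(BJ)/def2-SVP in the gas phase that comes to 45.8 kcal/mol. The next level in the series returns a reaction energy in electronic energy between the minima at the two ends of the path at M06-2X/def2-TZVP//B3LYP-D3(BJ)/def2-SVP in the gas phase that comes to 51.6 kcal/mol. For the third, the result is a reaction energy in electronic energy between the minima at the two ends of the path at ωB97M-V/def2-TZVP//B3LYP-D3(BJ)/def2-SVP in the gas phase that comes to 54.4 kcal/mol.

There remain the differences in the barrier against the level of the optimisation, taken in the same order of levels. For the first of the two single-point levels, in electronic energy in the gas phase, the change from B3LYP-D3(BJ)/def2-SVP to M06-2X/def2-TZVP//B3LYP-D3(BJ)/def2-SVP raises the barrier, counted from the minimum at the reactant end of the path, by 9.2 kcal/mol. For the other, in electronic energy in the gas phase, the change from B3LYP-D3(BJ)/def2-SVP to ωB97M-V/def2-TZVP//B3LYP-D3(BJ)/def2-SVP raises the barrier, counted from the minimum at the reactant end of the path, by 9.3 kcal/mol.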